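Let us put the step on the board: `COC(=O)[c:9]1[n:2][n:5][cH:3][n:8][n:1]1.CC(C)(C)[C:7]#[CH:10]>>COC(=O)[C@:9]12[N:2]=[N:5][C@H:3]([N:8]=[N:1]1)[CH:10]=[C:7]2C(C)(C)C`.

The forecaster reasoned that the ring should be strongly electron-deficient and that the ester group on C9 should push that further. The alkyne should be an ordinary partner with a tertiary alkyl group on it.

The step drawn here, read from left to right, is a Diels-Alder reaction of an azine with an alkyne. Partner A is `COC(=O)[c:9]1[n:2][n:5][cH:3][n:8][n:1]1`, which bears N1, N2, C3, N5, N8 and C9, and partner B is `[CH:10]#[C:7]C(C)(C)C`, which bears C7 and C10. Partner A is a six-membered ring of four nitrogens and two carbons, with the ester group on C9 and a hydrogen on C3. Partner B carries a tert-butyl group on C7 and a hydrogen on C10. Two bonds form, C9-C7 and C3-C10, the C7-C10 triple bond becomes a double bond, and the drawn product shows N1-N8 and N2-N5 as double bonds.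

With the ring so eager, the forecaster expected a barrier within reach and settled on one figure. The forecaster argued that the two new bonds should differ. It reasoned that the hydrogen-bearing C10 should be the more nucleophilic end of the triple bond and should pair readily with the unsubstituted C3. The other pairing would set the tert-butyl-bearing C7 against the ester-bearing C9, and that bond should lag. The forecaster expected a noticeably longer C9-C7 and a shorter C3-C10 at the saddle point. The forecaster expected an early transition state because the ring should be so electron-poor and the step should run so strongly toward the adduct.

Now we turn to the calculation and to the height of the climb. The setting, unless another is named: electronic energy, M06-2X/def2-TZVP//B3LYP-D3(BJ)/def2-SVP, the gas phase, with a barrier measured from the separated molecules. One figure from the calculation is an 11.9 kcal/mol barrier in electronic energy above the separated molecules at B3LYP-D3(BJ)/def2-SVP in the gas phase. The figure we carry forward is a 19.0 kcal/mol barrier in electronic energy above the separated molecules at M06-2X/def2-TZVP//B3LYP-D3(BJ)/def2-SVP in the gas phase. The blind forecast of 19.0 kcal/mol for the barrier in electronic energy above the separated molecules at M06-2X/def2-TZVP//B3LYP-D3(BJ)/def2-SVP in the gas phase proved exactly right, which counts as a hit.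

Between the two ends of the step the computed path places a reaction energy of -36.6 kcal/mol in electronic energy between the separate, relaxed molecules of the two sides at M06-2X/def2-TZVP//B3LYP-D3(BJ)/def2-SVP in the gas phase. What does each molecule pay to reach its shape at the saddle point? The electronic distortion energy of partner B at B3LYP-D3(BJ)/def2-SVP in the gas phase, 14.3 kcal/mol, is smaller than that of partner A, 18.5 kcal/mol. The contact between them brings an electronic interaction energy of -21.0 kcal/mol between the two distorted partners at the transition state at B3LYP-D3(BJ)/def2-SVP in the gas phase.

Now the saddle point itself. The optimised structure has C9-C7 measuring 2.63 Å at the transition state. The forecast of 2.45 Å for C9-C7 proved 0.18 Å too short. The other new bond appears as C3-C10 measuring 1.97 Å. The forecast of 2.15 Å for C3-C10 proved 0.18 Å too long. For scale, the product holds C9-C7 measuring 1.51 Å at the product end of the path and C3-C10 measuring 1.48 Å.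

How far has the bonding changed at this point? Bond orders are Wiberg bond orders in the IAO basis and charges are IAO charges, at B3LYP-D3(BJ)/def2-SVP. Looking at the flow between the molecules, partner A has taken up 0.17 e of charge at the transition state, and partner B has given up 0.17 e of charge at the transition state. Inside partner A the structure shows an N1-N8 bond order of 1.59 at the transition state and an N2-N5 bond order of 1.58. In partner B we read a C7-C10 bond order of 2.45. The new bonds themselves carry a C9-C7 bond order of 0.19 and a C3-C10 bond order of 0.43. On the board we can now write the progress of each: C9-C7 has made 19% of its change in bond order, and C3-C10 has made 42% of its change in bond order. For the pair, the two forming bonds have made 30% of their change in bond order on average. The structure also carries a synchronicity of 0.63 at the transition state. The blind forecast that the transition state would be early holds: the transition state is early.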